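Two bonds have to break in `COc1cccc([C:9]2=[CH:3][C@@H:6](C)[O:2][C:8](=O)[CH2:5]2)c1>>COc1cccc([C:9](/[CH:3]=[CH:6]\C)=[CH2:5])c1.O=[C:8]=[O:2]`: C5-C8 breaks and C6-O2 breaks. No bond has to be made between atoms that stood apart. Everything else is a change of order among bonds already present.

What does the reactant hold around those two bonds? It is a ring of six atoms, running C9, C3, C6, O2, C8, C5 and back to C9. C8 is the carbonyl carbon of a ring ester, and O2 is the ring oxygen of that ester. C6 bears a methyl group and one hydrogen and is a stereocentre. C5 is a methylene between C8 and C9. C3 bears one hydrogen and is joined to C9 by the ring's double bond. C9 carries an aryl ring with a methoxy group in the meta position.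

What leaves? C8 is attached to the rest of the ring only through C5 and O2, so it departs with O2 and the carbonyl oxygen as `O=[C:8]=[O:2]`, carbon dioxide. O2-C8 rises to a double bond, and the carbonyl oxygen stays on C8 throughout.

What stays behind? The four carbons C5, C9, C3 and C6 remain as an open chain, the diene `[CH2:5]=[C:9](/[CH:3]=[CH:6]\C)c1cccc(OC)c1`. C5-C9 rises to a double bond, C3-C6 rises to a double bond, and C9-C3 drops to a single bond. C5 ends as a terminal methylene. C6 is a stereocentre in the reactant and a plain alkene carbon in the diene, drawn with C9 and the methyl group on the same side of C3-C6. No bond of the aryl ring or the methoxy group changes.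

How high is the saddle point between these structures?

No structure was relaxed in a solvent: each number there rests on single points at the gas-phase geometries and is set against the gas phase; energies are electronic, at B3LYP-D3(BJ)/def2-SVP, the barrier counted from the minimum at the reactant end of the path; 0.5 kcal/mol or less counts as about the same. For this loss of carbon dioxide the calculation finds a barrier of 39.4 kcal/mol in the gas phase. Acetonitrile lowers the barrier by 3.0 kcal/mol in the conductor-like model and lowers it by 2.1 kcal/mol in SMD. Toluene lowers the barrier by 1.4 kcal/mol in the conductor-like model and lowers it by 0.8 kcal/mol in SMD. Acetonitrile leaves the barrier 1.6 kcal/mol below where toluene leaves it, both in the conductor-like model.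

Where does charge shift along the way?

The charges are IAO charges. The labelled atoms are C3, C5, C6, C8, C9 and O2, the atoms of the ring as drawn, and at them C5-C8 and C6-O2 break, C5-C9, C3-C6 and O2-C8 rise to double bonds, and C9-C3 drops to a single bond. At the transition state the labelled atoms bear 0.22 e more charge, signs aside, than at the reactant end of the path. Of every 100 steps computed alike whose labelled atoms bear over 0.10 e more charge, signs aside, at the transition state, acetonitrile in the conductor-like model lowers the barrier in 71, leaves it about the same in 20 and raises it in 9: this step is one of the 71 with the lower barrier; in SMD acetonitrile lowers this step's barrier.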